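Read the groups off the structures as drawn: `COC(=O)[C:7]1=[C:1](C2OCCO2)[N:6](C)[C:8](=[O:9])[C:2]1=O>>COC(=O)[C:7](/[C:1](C1OCCO1)=[N:6]/C)=[C:2]=O.[C-:8]#[O+:9]`. The step drawn here, read from left to right, is a loss of carbon monoxide from a pyrrole-2,3-dione to an imidoylketene. What sits on the atoms that react? The reactant is a five-membered ring of C7, C1, N6, C8 and C2, and every ring atom bears something. N6 carries a methyl group. C1 carries a dioxolane ring, joined through the carbon between its two oxygens. C7 carries the methyl ester, and C7 and C1 share the ring's one carbon-carbon double bond. C2 is a ketone carbonyl next to C7. C8 is the amide carbonyl, with O9 on it, and it stands between N6 and C2.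

Which bonds break? Two do, N6-C8 and C8-C2, and these are the two bonds that tie C8 into the ring. So the five-membered ring opens, and C8 departs with O9 as carbon monoxide. What happens to the bonds that stay? N6-C1 rises to a double bond. C2-C7 rises to a double bond. C7-C1 drops to a single bond. C8-O9, drawn double in the reactant, is drawn triple in carbon monoxide, with a formal negative charge on C8 and a formal positive charge on O9.

The open-chain product is new in two places: an imine at N6 and C1, with N6 still bearing its methyl group and C1 its dioxolane ring, and a ketene at C7 and C2, with C7 still bearing the ester and C2 now ending in its oxygen.

Geometries from B3LYP-D3(BJ)/def2-SVP; on them electronic energies in the gas phase, barriers from the reactant at its lowest located minimum. 45.1 kcal/mol at M06-2X/def2-TZVP, 45.6 kcal/mol at ωB97M-V/def2-TZVP: this step's barrier moves by +0.5 kcal/mol between the two. Over 176 steps of the class, computed alike, that change has a median of +0.1 kcal/mol; its middle eight tenths run from -0.3 kcal/mol to +0.5 kcal/mol: this step lies at the upper edge of that span. A small median move, +0.1 kcal/mol: what counts on a next step of this class computed alike is the allowance, 0.4 kcal/mol around the barrier at M06-2X/def2-TZVP with the median added: it held in eight of ten or more of these steps. On this step itself 45.1 kcal/mol with the median added gives 45.2 kcal/mol, 0.4 kcal/mol from the 45.6 kcal/mol at ωB97M-V/def2-TZVP: within that allowance; without the median added the miss is 0.5 kcal/mol; this step is one of the 176 steps counted.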